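Question: for the step `N[NH:6][CH2:4][CH2:5][CH:8]=O>>[CH2:5]=[CH2:4].N[NH:6][CH:8]=O`, describe the bond changes, the transition state and the energetics.

Which of the bonds in the four-membered ring of reacting atoms has changed by the greater share at the saddle point?

The reactant `N[NH:6][CH2:4][CH2:5][CH:8]=O` is a chain. N6 bears an amino group and a hydrogen and is bonded to the methylene carbon C4. C4 is bonded to the methylene carbon C5, and C5 carries the aldehyde carbon C8. The products are `[CH2:5]=[CH2:4]` and `N[NH:6][CH:8]=O`. Setting the two drawings side by side gives the list of changes. C4-N6 breaks. C5-C8 breaks. N6-C8 forms, so the aldehyde carbon in the product sits on the nitrogen that held the chain in the reactant. C4-C5 rises to a double bond, and this pair of carbons is the two-carbon product. The four atoms N6, C4, C5 and C8 make up the ring of the transition state. The carbonyl oxygen on C8 and the amino group on N6 are bonded to ring atoms and keep their bonds as drawn.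

How long are the three forming and breaking bonds at the saddle point? The calculation gives lengths of 1.54 Å for N6-C8 and 1.94 Å for C5-C8 and 1.98 Å for C4-N6 at the transition state.

How far has each bond come? A convention is needed for this: the charges are IAO charges and the bond orders are of Wiberg's kind, in the IAO basis, at B3LYP-D3(BJ)/def2-SVP on the data set's geometries. For the new bond, the calculation finds that N6-C8 has made 67% of its change in bond order at the transition state. For the bond between the two carbon atoms that separate, C5-C8 has made 52% of its change in bond order, and for the bond from carbon to nitrogen, C4-N6 has made 55% of its change in bond order. For the opening question the calculation finds that at the transition state, C5-C8 is less advanced than N6-C8. For the two breaking bonds set against each other, the bond order of C5-C8 at the transition state, 0.48, and that of C4-N6, 0.45, are about the same. For the bond between the two methylene carbons the calculation gives a bond order of 1.33 for C4-C5 at the transition state.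

Does the saddle point look like the reactant or like the products? The calculation finds that the three forming and breaking bonds have made 58% of their change in bond order on average at the transition state, and this is a central transition state.

How high is the barrier? The convention for energies comes in here: unless something else is named, an energy here is an electronic energy at B3LYP-D3/TZVP in the gas phase, and a barrier is counted from the reactant as the data set optimised it on its own. The energies are the RGD1 data set's own, at B3LYP-D3/TZVP; the set assigned the saddle point to this reaction with a trained classifier and reports no path followed from it at a DFT level; bond orders and charges are ours, at B3LYP-D3(BJ)/def2-SVP on the data set's geometries. For the forward direction the calculation gives a barrier of 54.9 kcal/mol in electronic energy at B3LYP-D3/TZVP in the gas phase (above the reactant as the data set optimised it on its own). How do the two sides compare? The calculation gives a reaction energy of 2.1 kcal/mol in electronic energy at B3LYP-D3/TZVP in the gas phase (between the molecules of the two sides, each as the data set optimised it on its own). For the back reaction it gives a reverse barrier of 52.8 kcal/mol in electronic energy at B3LYP-D3/TZVP in the gas phase (above the separate products, each as the data set optimised it on its own).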